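Bonds to make, bonds to give up, each by its atom labels: all of them can be read from the drawn reaction, `CC(C)/[CH:8]=[S+:5]/[O-:2].O=C(C(F)(F)F)[CH:1]=[CH2:4]>>CC(C)[C@H:8]1[S:5][O:2][C@@H:1](C(=O)C(F)(F)F)[CH2:4]1`. The step drawn here, read from left to right, is a 1,3-dipolar cycloaddition of a sulfine (a thiocarbonyl oxide) to an alkene.

Two bonds form, C8-C4 and O2-C1. No bond breaks outright as drawn. C8-S5 drops to a single bond, and C4-C1 drops to a single bond. S5 and O2 stay joined to each other. The sulfine `CC(C)/[CH:8]=[S+:5]/[O-:2]` brings three of the reacting atoms in a chain, C8, S5 and O2, with a formal positive charge on S5 and a formal negative charge on O2. C8 carries one hydrogen and an isopropyl group. The alkene `[CH2:4]=[CH:1]C(=O)C(F)(F)F` brings the other two atoms. C4 is a methylene end. C1 carries one hydrogen and a carbonyl group, and the carbon of that carbonyl group holds a trifluoromethyl group. The carbon end of the sulfine is the one that takes the methylene end of the alkene, and the oxygen end takes the carbon that bears the ketone. The transition state is endo, with the carbonyl group s-trans to the reacting C4-C1 double bond, and at that saddle point the reacting atoms form a ring of five atoms.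

The product `CC(C)[C@@H:8]1[CH2:4][C@H:1](C(=O)C(F)(F)F)[O:2][S:5]1` is new in one ring of five atoms, with sulfur and oxygen side by side in it, and it carries no formal charges. C8 now bears the isopropyl group and its new bond to C4, which is a ring methylene. C1 bears the trifluoromethyl ketone group and its new bond to O2. C8 and C1 are both drawn as stereocentres.

Counted from the separated molecules: electronic energies, gas phase, geometries from B3LYP-D3(BJ)/def2-SVP throughout. At B3LYP-D3(BJ)/def2-SVP this step's barrier is 5.3 kcal/mol, at ωB97M-V/def2-TZVP 18.3 kcal/mol: a move by +13.0 kcal/mol. Its class, 423 steps computed alike, has a median of +11.7 kcal/mol for that change, with eight of ten from +10.7 kcal/mol to +12.6 kcal/mol: this step lies over the upper end of that span. Add the class's median to a barrier at B3LYP-D3(BJ)/def2-SVP: in eight of ten or more of these steps the sum lay within 1.0 kcal/mol of the barrier at ωB97M-V/def2-TZVP; on a next step of the class allow for as much. Tried on this step: 17.0 kcal/mol expected, 18.3 kcal/mol found at ωB97M-V/def2-TZVP: off by 1.3 kcal/mol, outside the allowance.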